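`CC(C)(C)[C:2]#[N+:5][CH2-:4].[CH:1]#[CH:6]`

The question: how high is the barrier of the step below, and how far does that number differ from one level of theory to the next?

A tert-butyl group sits on C2, and C2 carries a triple bond to N5, which bears a formal plus charge. N5 is joined to C4, a methylene end with a formal minus charge. The partner has a single hydrogen on each of C1 and C6, and these two carbons share a triple bond. The step as drawn is `CC(C)(C)[C:2]#[N+:5][CH2-:4].[CH:1]#[CH:6]>>CC(C)(C)[C:2]1=[N:5][CH2:4][CH:6]=[CH:1]1`. As drawn, from left to right, this step is a 1,3-dipolar cycloaddition of a nitrile ylide to an alkyne.

Two bonds form: C2-C1 and C4-C6. C2, N5, C4, C6 and C1 then make up a five-membered ring in the product. C1-C6 is drawn triple in the alkyne and double in the product, C2-N5 likewise drops from triple to double, and the product carries no formal charge on N5 or C4.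

How high does the saddle point between these two sides stand above the separated molecules, and what does each other level do to that number? The saddle point and the minima on both sides were optimised at B3LYP-D3(BJ)/def2-SVP in the gas phase, and each other level here is a single point on those structures. Here the level is B3LYP-D3(BJ)/def2-SVP in the gas phase, energies are told in electronic energy and a barrier is measured from the separated molecules, save where something else is named.

Take the shifts in turn, beginning with the two levels that change the basis set alone.
Set against B3LYP-D3(BJ)/def2-SVP, B3LYP-D3(BJ)/6-31G(d)//B3LYP-D3(BJ)/def2-SVP lowers the barrier, counted from the separated molecules, by 1.2 kcal/mol; both barriers are in electronic energy in the gas phase.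
The second of these two levels comes next.
Set against B3LYP-D3(BJ)/def2-SVP, B3LYP-D3(BJ)/def2-TZVP//B3LYP-D3(BJ)/def2-SVP raises the barrier, counted from the separated molecules, by 1.1 kcal/mol; both barriers are in electronic energy in the gas phase.
Two levels remain, and each changes the functional as well as the basis set.
Set against B3LYP-D3(BJ)/def2-SVP, M06-2X/6-311+G(d,p)//B3LYP-D3(BJ)/def2-SVP raises the barrier, counted from the separated molecules, by 2.2 kcal/mol; both barriers are in electronic energy in the gas phase.
The remaining level uses yet another functional.
Set against B3LYP-D3(BJ)/def2-SVP, ωB97X-D/def2-TZVP//B3LYP-D3(BJ)/def2-SVP raises the barrier, counted from the separated molecules, by 3.1 kcal/mol; both barriers are in electronic energy in the gas phase.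

What, then, are the barriers themselves? The level of the optimisation has a barrier of 4.3 kcal/mol above the separated molecules, in electronic energy at B3LYP-D3(BJ)/def2-SVP in the gas phase. Taking the single points in the same order, the calculation gives a barrier of 3.1 kcal/mol above the separated molecules, in electronic energy at B3LYP-D3(BJ)/6-31G(d)//B3LYP-D3(BJ)/def2-SVP in the gas phase. The second single point has a barrier of 5.4 kcal/mol above the separated molecules, in electronic energy at B3LYP-D3(BJ)/def2-TZVP//B3LYP-D3(BJ)/def2-SVP in the gas phase. The third comes out with a barrier of 6.5 kcal/mol above the separated molecules, in electronic energy at M06-2X/6-311+G(d,p)//B3LYP-D3(BJ)/def2-SVP in the gas phase. The fourth has a barrier of 7.4 kcal/mol above the separated molecules, in electronic energy at ωB97X-D/def2-TZVP//B3LYP-D3(BJ)/def2-SVP in the gas phase.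

Now the two ends of the step: how do the reactants stand against the product with its new ring? The level of the optimisation assigns the step a -95.2 kcal/mol reaction energy between the separate, relaxed molecules of the two sides, in electronic energy at B3LYP-D3(BJ)/def2-SVP in the gas phase. In the same order as before, the first single point has a -99.4 kcal/mol reaction energy between the separate, relaxed molecules of the two sides, in electronic energy at B3LYP-D3(BJ)/6-31G(d)//B3LYP-D3(BJ)/def2-SVP in the gas phase. The second comes out with a -89.7 kcal/mol reaction energy between the separate, relaxed molecules of the two sides, in electronic energy at B3LYP-D3(BJ)/def2-TZVP//B3LYP-D3(BJ)/def2-SVP in the gas phase. The third has a -95.0 kcal/mol reaction energy between the separate, relaxed molecules of the two sides, in electronic energy at M06-2X/6-311+G(d,p)//B3LYP-D3(BJ)/def2-SVP in the gas phase. The fourth closes the series with a -97.9 kcal/mol reaction energy between the separate, relaxed molecules of the two sides, in electronic energy at ωB97X-D/def2-TZVP//B3LYP-D3(BJ)/def2-SVP in the gas phase.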